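In `CC(=O)[N-:6]/[N+:3](C)=[N:9]/C.C1[CH:1]=[CH:2]1>>CC(=O)[N:6]1[N:3](C)[N:9](C)[C@H:1]2C[C@@H:2]12`, an acetyl group sits on N6 and methyl groups sit on N3 and N9, while C1 and C2 each carry one hydrogen and are both bonded to one methylene group. As drawn, from left to right, this step is a 1,3-dipolar cycloaddition of an azimine to an alkene. The azimine `C/[N:9]=[N+:3](\C)[N-:6]C(C)=O` is an open chain of three nitrogens, N6, N3 and N9. N6 at one end carries the negative formal charge; N3 in the middle carries the positive formal charge and is double-bonded to N9. The alkene `[CH:2]1=[CH:1]C1` is cyclopropene, a ring of three carbons with the double bond between C1 and C2. The product `CC(=O)[N:6]1[C@@H:2]2C[C@@H:1]2[N:9](C)[N:3]1C` is a single molecule with no formal charges. Two bonds are new in it: N9-C1 and N6-C2. C1-C2 drops to a single bond, and N9-N3 drops to a single bond. The three nitrogens and the two carbons now make a ring of five atoms, and this ring shares the edge C1-C2 with the ring of three carbons. Each of the three nitrogens now has three single bonds.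

By reaction energy is meant the difference between the separate, relaxed molecules of the two sides; electronic energies in the gas phase are used throughout; both levels are run on one set of geometries, from B3LYP-D3(BJ)/def2-SVP. For this step the calculation gives a reaction energy of -62.0 kcal/mol at B3LYP/def2-SVP and of -69.8 kcal/mol at B3LYP-D3(BJ)/def2-SVP: the reaction energy shifts by -7.8 kcal/mol. For this class (232 counted steps), the shift has its median at -9.4 kcal/mol; -10.9 kcal/mol to -7.8 kcal/mol holds eight of ten; among those counted, this step lies at the upper end of that span. With a further step of this class in hand, its reaction energy at B3LYP/def2-SVP less 9.4 kcal/mol stands for the one at B3LYP-D3(BJ)/def2-SVP, allowing 1.6 kcal/mol, that span's farthest reach from its median; what the margin covers is the shift's spread among the counted steps, not the error of either level. Worked on this step, -62.0 kcal/mol less 9.4 kcal/mol makes -71.4 kcal/mol, against -69.8 kcal/mol at B3LYP-D3(BJ)/def2-SVP; 1.6 kcal/mol apart, inside the margin.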